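`CNC(=O)[C@@H]1C[C@@H:9]2[CH:3]=[N:8][C@H:2]1[N:7]=[N:5]2`

Let us begin with what stands on the board. C2 carries two nitrogens, N7 and N8, and it is bonded to the ring carbon that bears the amide group. C9 carries N5, and its other neighbours are C3 and a ring methylene. We write the step out in full: `CNC(=O)[C@@H]1C[C@@H:9]2[CH:3]=[N:8][C@H:2]1[N:7]=[N:5]2>>CNC(=O)[C@@H]1C[CH:9]=[CH:3][N:8]=[CH:2]1.[N:5]#[N:7]`. As drawn, from left to right, this step is a retro-Diels-Alder loss of dinitrogen from the bicyclic adduct of an azine and an alkene.

Reading the drawing, we see two bonds break, C9-N5 and N7-C2, and N5 and N7 leave as dinitrogen. In the ring that remains, C9-C3 rises to a double bond, C2-N8 rises to a double bond, and N8-C3 drops to a single bond; in the departing dinitrogen, N5-N7 rises to a triple bond.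

Before any numbers, we can follow the blind forecast made from these structures. The forecaster reasoned that loss of dinitrogen would be strongly downhill, so the transition state should resemble the reactant and lie early on the path. The forecaster argued that the lone pair on N8 could push into C2 as N7-C2 stretched, which is probably mistaken, since that lone pair lies in the plane of the imine, poorly aligned with the breaking bond. It reasoned that C9 would have no such nitrogen help. It expected N7-C2 to run ahead of C9-N5. The forecaster expected a single transition state with no intermediate, since the released dinitrogen could not be held in a stable half-broken form. The forecaster judged the barrier from the cost of thermal dinitrogen loss from such rings, and it thought that the supposed nitrogen help would lower that cost somewhat.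

Now we turn to the calculation, and for all that comes next, the setting, unless another is named: electronic energy, B3LYP-D3(BJ)/def2-SVP, the gas phase, with a barrier measured from the minimum at the reactant end of the path. Throughout, by bond order is meant the Wiberg bond order in the IAO basis.

We put our finger on C9-N5 and N7-C2: once 2% of the stretch of the path in which the bonds change lies behind, the electronic energy at B3LYP-D3(BJ)/def2-SVP in the gas phase has come to 1.5 kcal/mol above the minimum at the reactant end of the path; C9-N5 measures 1.58 Å (bond order 0.87), N7-C2 measures 1.57 Å (0.87).

Where does the transition state lie? 27% of the stretch of the path in which the bonds change lies before the transition state. The blind forecast that the transition state would be early holds: the two breaking bonds have made 39% of their change in bond order at the transition state, on average: by that measure (under 40% early, over 60% late) it is early; where it lies on the way, in per cent of the stretch, is another measure.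

How high is the climb? It comes out as a barrier of 11.5 kcal/mol at ωB97M-V/def2-TZVP//B3LYP-D3(BJ)/def2-SVP in the gas phase, in electronic energy, above the minimum at the reactant end of the path. The path itself carries a barrier of 7.8 kcal/mol at B3LYP-D3(BJ)/def2-SVP in the gas phase, in electronic energy, above the minimum at the reactant end of the path. Against that value, the blind forecast of 27.0 kcal/mol for the barrier in electronic energy above the minimum at the reactant end of the path at B3LYP-D3(BJ)/def2-SVP in the gas phase lies 19.2 kcal/mol over the calculated value.

Do C9-N5 and N7-C2 change together or one after the other? At the transition state, C9-N5 and N7-C2 are about equally far along. Counted bond by bond, C9-N5 reaches half of its change at 33% of the stretch of the path in which the bonds change, while N7-C2 reaches half of its change at 35% of that stretch. As for the sequence, the blind forecast that N7-C2 would change before C9-N5 along the path stays open: the calculation does not settle it.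

Regarding the profile as a whole, the forecast that the path would run in one stage holds: the path runs in one stage.

We return to C9-N5 and N7-C2 once again: once 77% of the stretch of the path in which the bonds change lies behind, the electronic energy at B3LYP-D3(BJ)/def2-SVP in the gas phase has come to 13.0 kcal/mol below the minimum at the reactant end of the path; C9-N5 measures 2.35 Å (bond order 0.10), N7-C2 measures 2.28 Å (0.11). From the point at 77% of that stretch the energy has 19.8 kcal/mol yet to fall to the minimum at the product end of the path. The calculation gives a -32.8 kcal/mol reaction energy at B3LYP-D3(BJ)/def2-SVP in the gas phase, in electronic energy, between the minima at the two ends of the path.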